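What happens to the barrier of this ring closure if the aldehyde carries a different group on its carbonyl carbon?

Let us begin with the drawing, before any energy. The diene `C[C:9](=[CH2:5])[C:3](F)=[CH2:6]` has a fluorine on C3 and a methyl group on C9, and its two methylene ends are C5 and C6. The aldehyde `Fc1cccc(C[CH:2]=[O:4])c1` offers C2 and O4, and in this member C2 bears a methylene carbon that links it to a fluorinated aryl ring. The other aldehyde, `FC[CH:2]=[O:4]`, has a fluoromethyl group on C2 in that place. The diene stays the same. The change therefore sits on C2, an atom that forms a new bond. The whole reaction, for the 3-fluorophenyl member, is `C[C:9](=[CH2:5])[C:3](F)=[CH2:6].Fc1cccc(C[CH:2]=[O:4])c1>>C[C:9]1=[C:3](F)[CH2:6][C@H:2](Cc2cccc(F)c2)[O:4][CH2:5]1`. Two bonds form, C6-C2 and C5-O4, while C2-O4, C3-C6 and C5-C9 drop from double to single bonds, and C3-C9 rises to a double bond in the six-membered ring of the product.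

From the structures alone, what might one say? The forecaster reasoned that the aldehyde would be the electron-poor partner. It reasoned that the barrier should fall as C2 became more electrophilic. The forecaster judged that the fluorine of the fluoromethyl group would pull electron density from C2 through the single bond. It thought that the fluorine of the 3-fluorophenyl member would give only a weak pull at that distance. The forecaster concluded that the fluoro member should have the lower barrier, and it guessed a size for the gap.

Unless something else is named, barriers are counted from the separated molecules and given in electronic energy, in the gas phase, at ωB97M-V/def2-TZVP//B3LYP-D3(BJ)/def2-SVP. On the order of the two members, the blind forecast that the fluoro member would have the lower barrier holds: the barrier in electronic energy above the separated molecules at ωB97M-V/def2-TZVP//B3LYP-D3(BJ)/def2-SVP in the gas phase for the fluoro member, 21.6 kcal/mol, is lower than that for the 3-fluorophenyl member, 22.8 kcal/mol. The blind forecast of 2.0 kcal/mol for the gap by which the fluoro member would lie below the other, both barriers taken in electronic energy above the separated molecules at ωB97M-V/def2-TZVP//B3LYP-D3(BJ)/def2-SVP in the gas phase, came out 0.8 kcal/mol too large, which counts as a hit. Going from the fluoro member to the 3-fluorophenyl member, the barrier in electronic energy above the separated molecules at ωB97M-V/def2-TZVP//B3LYP-D3(BJ)/def2-SVP in the gas phase of the 3-fluorophenyl member lies 1.2 kcal/mol above that of the fluoro member.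

Now look at the transition state of each member, where the reacting atoms form a ring of six atoms, endo. Charges are IAO charges and bond orders are Wiberg bond orders in the IAO basis, at B3LYP-D3(BJ)/def2-SVP. The bond to ask about next is C6-C2, which reaches the changed carbon, and then C5-O4 at the other end of the ring. The two members are about the same in the C6-C2 distance, the C5-O4 distance, the charge on C6, the charge on C5, the charge on C2 and the charge on O4, all at the transition state. As for the position on the path, the transition state is central in both members. Inside each member, the two forming bonds can be set against each other: C6-C2 is further along than C5-O4 at the transition state of the fluoro member, and C6-C2 is further along than C5-O4 at the transition state of the 3-fluorophenyl member.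

At the end of the step, with the ring closed, the reaction energy in electronic energy between the separate, relaxed molecules of the two sides at ωB97M-V/def2-TZVP//B3LYP-D3(BJ)/def2-SVP in the gas phase for the fluoro member, -30.3 kcal/mol, is lower than that for the 3-fluorophenyl member, -29.1 kcal/mol. Taken at the geometry's own level, the barrier in electronic energy above the separated molecules at B3LYP-D3(BJ)/def2-SVP in the gas phase for the fluoro member, 15.2 kcal/mol, and that for the 3-fluorophenyl member, 15.0 kcal/mol, are about the same.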